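Which bonds change in this step, how far apart do its barriers lie in two kinds of calculation on one set of geometries, where does it stand among the steps of its class, and what allowance does a next step of that class need? In `FC(F)C[C@:9]1([Cl:6])[N:2]=[N:7]1>>FC(F)C[C:9][Cl:6].[N:2]#[N:7]` the bonds that have to break are C9-N2 and C9-N7, and N2-N7 rises to a triple bond, with no bond forming between atoms that were apart. The step drawn here, read from left to right, is a loss of dinitrogen from a diazirine to a carbene. The reactant, `FC(F)C[C:9]1([Cl:6])[N:2]=[N:7]1`, holds a three-membered ring of C9, N2 and N7. The ring's double bond joins N2 to N7, and each of these two nitrogen atoms has C9 as its one other neighbour and carries no substituent. C9 is the one carbon of the ring and has four neighbours: N2, N7, Cl6 and the methylene carbon of a side chain. C9 bears no hydrogen. The side chain has two carbons: its methylene carbon links C9 to a terminal carbon that bears two fluorine atoms and one hydrogen atom. Every bond of that chain is drawn alike on both sides of the arrow, and Cl6 is drawn on C9 by a single bond on both sides. No atom in the drawn structures carries a formal charge. One molecule gives two. In `FC(F)C[C:9][Cl:6]` the ring is gone, and C9, the carbene carbon, has two neighbours, Cl6 and the methylene carbon. The other product, `[N:2]#[N:7]`, holds N2 and N7 alone. On geometries from B3LYP-D3(BJ)/def2-SVP throughout: electronic energies in the gas phase, with barriers from the reactant at its lowest located minimum. This step's barrier is 34.7 kcal/mol at B3LYP-D3(BJ)/def2-SVP and 35.6 kcal/mol at ωB97M-V/def2-TZVP: it moves by +0.9 kcal/mol. That move has a median of +1.3 kcal/mol in its class (56 steps computed alike) and runs from -0.2 kcal/mol to +2.7 kcal/mol in eight of ten: this step lies inside that span. In eight of ten or more of these steps the class's median, added to the barrier at B3LYP-D3(BJ)/def2-SVP, gave the barrier at ωB97M-V/def2-TZVP to within 1.5 kcal/mol: on a next step of the class computed alike allow for that much. For this step too the sum came within the allowance: 36.0 kcal/mol, 0.4 kcal/mol from its barrier at ωB97M-V/def2-TZVP; with nothing added the two barriers lie 0.9 kcal/mol apart; this step is one of the 56 steps counted.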